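`O[C:4](=[O:5])[OH:8].[O:10]=[CH:2][OH:1]`

C4 in carbonic acid carries three oxygens: the carbonyl oxygen O5, the hydroxyl oxygen O8 with its hydrogen H8, and a second hydroxyl group that no drawn bond change touches. C2 in formic acid carries one hydrogen, the carbonyl oxygen O10 and the hydroxyl oxygen O1 with its hydrogen H1. Each molecule thus offers one reacting oxygen that bears a hydrogen and one that bears none. The step as drawn is `O[C:4](=[O:5])[OH:8].[O:10]=[CH:2][OH:1]>>O[C:4]([OH:5])=[O:8].[OH:10][CH:2]=[O:1]`. The step drawn here, read from left to right, is a tautomerisation by a 1,3-proton shift over a carboxylic acid. H8-O10 and O5-H1 form, and H8-O8 and H1-O1 break. O8-C4 rises to a double bond and C4-O5 drops to a single bond; in the same way C2-O1 rises to a double bond and O10-C2 drops to a single bond.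

The forecaster reasoned that each partner would finish as the same kind of molecule it began as, so the transition state should lie centrally on the path. The forecaster expected each transfer to polarise its acceptor and to ease the other, so a single stage with one saddle point should appear. The forecaster argued that a route through a charge-separated pair would cost much more. The forecaster judged that O8 should be the more acidic donor site, since C4 would pull on H8 through its two other oxygens. H8-O8 should therefore change before O5-H1. The forecaster reasoned that each hydrogen would travel only a short way between oxygens already close together, and it thought that this short travel should set the barrier above the complex.

For the numbers that come next, the level is B3LYP-D3(BJ)/ma-def2-SVP (with p functions on hydrogen) in a conductor-like polarizable continuum model of water and the energies are given in electronic energy, unless something else is named; a barrier is counted from the complex of the two partners; the geometries were optimised in that medium too. Bond orders are Wiberg bond orders in the IAO basis. Start with the hydrogens H8 and H1 and the oxygens on either side of them: 7% into the stretch of the path in which the bonds change, the electronic energy at B3LYP-D3(BJ)/ma-def2-SVP (with p functions on hydrogen) in a conductor-like polarizable continuum model of water stands at 0.7 kcal/mol above the complex of the two partners; H8-O10 is 1.52 Å long (bond order 0.20), O5-H1 is 1.51 Å long (0.20), H8-O8 is 1.02 Å long (0.65), H1-O1 is 1.02 Å long (0.65).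

Do the bonds change together or one after the other? Along the path H8-O10 and O5-H1 change together. As for the sequence of the transfers across the pair, the blind forecast that H8-O8 would change before O5-H1 along the path stays open: the calculation does not settle it. The forecast that the path would run in one stage holds: the path runs in one stage.

Where does the transition state lie? The transition state lies at 51% of the stretch of the path in which the bonds change. The blind forecast that the transition state would be central holds: the four forming and breaking bonds have made 51% of their change in bond order at the transition state, on average: by that measure (under 40% early, over 60% late) it is central; where it lies on the way, in per cent of the stretch, is another measure. The atoms to read there are O10, H8 and O8 on one side, and O5, H1 and O1 on the other: 51% into the stretch of the path in which the bonds change, the electronic energy at B3LYP-D3(BJ)/ma-def2-SVP (with p functions on hydrogen) in a conductor-like polarizable continuum model of water stands at 5.7 kcal/mol above the complex of the two partners; H8-O10 is 1.19 Å long (bond order 0.45), O5-H1 is 1.22 Å long (0.41), H8-O8 is 1.23 Å long (0.41), H1-O1 is 1.20 Å long (0.44). The point at 51% of that stretch is not the path's end: its energy stands 5.1 kcal/mol above the minimum at the product end of the path. The calculation gives a 0.6 kcal/mol reaction energy in electronic energy between the minima at the two ends of the path at B3LYP-D3(BJ)/ma-def2-SVP (with p functions on hydrogen) in a conductor-like polarizable continuum model of water.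

How high is the climb? The computed answer comes as a 6.4 kcal/mol barrier in electronic energy above the complex of the two partners at ωB97M-V/def2-TZVP//B3LYP-D3(BJ)/ma-def2-SVP (with p functions on hydrogen) in a conductor-like polarizable continuum model of water. Along the path itself stands a 5.7 kcal/mol barrier in electronic energy above the complex of the two partners at B3LYP-D3(BJ)/ma-def2-SVP (with p functions on hydrogen) in a conductor-like polarizable continuum model of water. The blind forecast of 7.0 kcal/mol for the barrier in electronic energy above the complex of the two partners at B3LYP-D3(BJ)/ma-def2-SVP (with p functions on hydrogen) in a conductor-like polarizable continuum model of water lies 1.3 kcal/mol over the calculated value and counts as a hit.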